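`CC(C)(C)[C:2]([S:8][CH2:1][CH:5]=[CH2:4])=[CH2:3]>>CC(C)(C)[C:2](=[S:8])[CH2:3][CH2:4][CH:5]=[CH2:1]`

`CCC(=O)[C:2]([S:8][CH2:1][CH:5]=[CH2:4])=[CH2:3]>>CCC(=O)[C:2](=[S:8])[CH2:3][CH2:4][CH:5]=[CH2:1]`

Each of the two reactions drawn here, read from left to right, is a Claisen-type [3,3]-sigmatropic rearrangement of an allyl vinyl or allyl aryl ether, sulfide or amine.

One group on one atom separates the two: the tert-butyl member carries a tert-butyl group on C2, and the propanoyl member carries a propanoyl group there, attached through its carbonyl carbon. The rest of the drawing is shared. Each reactant is an allyl vinyl sulfide: S8 holds the allyl chain at C1, with C5 next and C4 as the terminal methylene, and on its other side S8 holds C2, which is double-bonded to the methylene C3. In both reactions C3-C4 forms and S8-C1 breaks. In the same step, C2-S8 rises to a double bond, C3-C2 drops to a single bond, C1-C5 rises to a double bond and C5-C4 drops to a single bond. C2 is in neither the forming bond nor the breaking one. Its neighbours are C3, one end of the new bond, and S8, one end of the lost bond, and the varied group sits on C2, next to both. Each product is a thioketone: S8 is double-bonded to C2, and the chain C3, C4, C5, C1 ends in a terminal alkene. C2 keeps its tert-butyl or propanoyl group, and the propanoyl member's product has its carbonyl directly beside the thiocarbonyl carbon.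

No structure is optimised anew in the solvent model: the geometries are the gas-phase ones; two barriers that lie 1.0 kcal/mol or less apart count as too close to call; both members' barriers are counted from the reactant at its lowest located minimum; every barrier below is an electronic energy at B3LYP-D3(BJ)/def2-SVP.

For the tert-butyl member the barrier in the gas phase is 18.9 kcal/mol, for the propanoyl member it is 17.0 kcal/mol; the propanoyl member's is the lower by 1.9 kcal/mol.

In a conductor-like polarizable continuum model of acetonitrile, the tert-butyl member has a barrier of 18.3 kcal/mol and the propanoyl member one of 17.0 kcal/mol, a gap of 1.3 kcal/mol with the propanoyl member as the lower.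

The change from the gas phase to the conductor-like model of acetonitrile moves the tert-butyl member's barrier by -0.6 kcal/mol and the propanoyl member's by 0.0 kcal/mol; the gap between the two, counted as the propanoyl member's barrier less the tert-butyl member's, changes from -1.9 kcal/mol to -1.3 kcal/mol, by 0.6 kcal/mol.

For the 1,479 pairs counted in this class, which 1,517 reactions make up, a barrier's move has a median size of 1.3 kcal/mol, a gap's move one of 0.4 kcal/mol, and eight of ten gaps move by no more than 1.0 kcal/mol; 855 of the pairs have a gap that is called in the gas phase: in the conductor-like model of acetonitrile the order is kept in 730 of these, turned round in 1 and too close to call in 124; the count holds this pair too.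

If a further pair of this class is in question, the gap in the gas phase stands for the gap in the conductor-like model of acetonitrile, give or take 1.0 kcal/mol in eight cases of ten; the barriers themselves move at least twice as far: 1.3 kcal/mol in the median against 0.4 kcal/mol; how true the continuum model is lies outside these numbers.

This pair's own move of the gap, 0.6 kcal/mol, lies within the 1.0 kcal/mol of eight in ten; and the order stands: the lower barrier is the propanoyl member's in the gas phase and in the conductor-like model of acetonitrile.

How often such an estimate holds was counted on some computed cases of the class; for further cases it may hold less often.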